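Look at the step as drawn: `C/[CH:8]=[CH:2]/[CH:3]=[CH2:6].FC(F)[CH:7]=[O:4]>>C[C@@H:8]1[CH:2]=[CH:3][CH2:6][C@@H:7](C(F)F)[O:4]1`. What sits on the reacting atoms? C8 carries a methyl group, while C6 is a bare methylene end. On the other partner, C7 is the aldehyde carbon, with a difluoromethyl group attached, and O4 is the carbonyl oxygen. As drawn, from left to right, this step is a hetero-Diels-Alder reaction of a diene with a heterodienophile. Two bonds must form, C6-C7 and C8-O4, and a six-membered ring closes. C3-C2 rises to a double bond. C6-C3, C2-C8 and C7-O4 each drop to a single bond.

What barrier would you expect from these structures? The forecaster reasoned that the difluoromethyl group would pull electrons away from the carbonyl and make the aldehyde a better partner for a simple diene. It expected a barrier below that of an unactivated aldehyde. And the energy of the whole step? The forecaster argued that two pi bonds would give way to two single bonds, one of them a strong carbon-oxygen bond. That should make the step clearly exothermic, though a strong carbonyl pi bond should keep it less so than an all-carbon case.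

Before you read any energy, fix the convention: energies are given in electronic energy at ωB97M-V/def2-TZVP//B3LYP-D3(BJ)/def2-SVP in the gas phase and a barrier is counted from the separated molecules, unless something else is named. How high is the saddle point, then? The calculation places it at a 16.4 kcal/mol barrier above the separated molecules, in electronic energy at ωB97M-V/def2-TZVP//B3LYP-D3(BJ)/def2-SVP in the gas phase. The blind forecast of 26.0 kcal/mol for the barrier in electronic energy above the separated molecules at ωB97M-V/def2-TZVP//B3LYP-D3(BJ)/def2-SVP in the gas phase turned out 9.6 kcal/mol too high.

Is that the only number you can call the barrier? Every molecule keeps some vibrational energy even in its lowest state, and that residue is the zero-point energy. Include it and you have an 18.6 kcal/mol barrier above the separated molecules, in electronic energy with zero-point energy at ωB97M-V/def2-TZVP//B3LYP-D3(BJ)/def2-SVP in the gas phase. Enthalpy brings you to a 17.5 kcal/mol barrier above the separated molecules, in enthalpy at ωB97M-V/def2-TZVP//B3LYP-D3(BJ)/def2-SVP in the gas phase. Now take the step to free energy, where you reach a 32.1 kcal/mol barrier above the separated molecules, in free energy (harmonic, 1 atm) at ωB97M-V/def2-TZVP//B3LYP-D3(BJ)/def2-SVP in the gas phase. Treat the low modes after Grimme and you get a 32.4 kcal/mol barrier above the separated molecules, in free energy (low modes after Grimme, 1 atm) at ωB97M-V/def2-TZVP//B3LYP-D3(BJ)/def2-SVP in the gas phase. What about the standard state? Here the figure is a 30.5 kcal/mol barrier above the separated molecules, in free energy (low modes after Grimme, 1 M) at ωB97M-V/def2-TZVP//B3LYP-D3(BJ)/def2-SVP in the gas phase.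

From where do you start counting? Take the complex as your zero and the calculation offers a 16.3 kcal/mol barrier above the complex of the two partners, in electronic energy at ωB97M-V/def2-TZVP//B3LYP-D3(BJ)/def2-SVP in the gas phase. On that same zero, the free-energy counterpart is a 19.4 kcal/mol barrier above the complex of the two partners, in free energy (low modes after Grimme, 1 M) at ωB97M-V/def2-TZVP//B3LYP-D3(BJ)/def2-SVP in the gas phase. A second look at the two zeros comes from the method behind the geometries. Counted from the complex of the two partners the barrier in electronic energy at B3LYP-D3(BJ)/def2-SVP in the gas phase is 3.1 kcal/mol higher than counted from the separated molecules. Keep basis-set superposition in mind: with a double-zeta basis, partners that sit close use each other's basis functions, so the complex and the saddle point both come out a few kcal/mol too low relative to the separated molecules.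

Where does the step lead? The path closes with a -31.1 kcal/mol reaction energy between the minima at the two ends of the path, in electronic energy at ωB97M-V/def2-TZVP//B3LYP-D3(BJ)/def2-SVP in the gas phase. The geometry method reports a -27.6 kcal/mol reaction energy between the minima at the two ends of the path, in electronic energy at B3LYP-D3(BJ)/def2-SVP in the gas phase. You also have a -34.2 kcal/mol reaction energy between the separate, relaxed molecules of the two sides, in electronic energy at ωB97M-V/def2-TZVP//B3LYP-D3(BJ)/def2-SVP in the gas phase. The blind forecast of -22.0 kcal/mol for the reaction energy in electronic energy between the separate, relaxed molecules of the two sides at ωB97M-V/def2-TZVP//B3LYP-D3(BJ)/def2-SVP in the gas phase turned out 12.2 kcal/mol too high.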